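Look at the reactant with me, `[H]/N=[C:9](\C/[CH:5]=[CH:1]\C)[C:3](N)=O`, and ask what sits on the reacting atoms. C9 is the imine carbon: it carries the nitrogen with its hydrogen, a methylene group, and C3. C3 is the carbon of the primary amide group. The methylene group links C9 to C5, and C5 is joined by a double bond to C1, which bears a methyl group. So you have four reacting carbons, and at the transition state they form a ring of four atoms.

What must change between the reactant and the product? Read the labelled reaction, `[H]/N=[C:9](\C/[CH:5]=[CH:1]\C)[C:3](N)=O>>[H]/N=[C:9]1\C[CH:5]1[CH:1](C)[C:3](N)=O`. C3-C9 breaks. C3-C1 forms, and C9-C5 forms. In the product C9, the methylene carbon and C5 make a three-membered ring with the imine nitrogen outside it, and the amide group stands on C1 next to the methyl group.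

Where is the fork, then? Both channels change the same bonds. Channel 1 has the product `[H]/N=[C:9]1\C[CH:5]1[CH:1](C)[C:3](N)=O`, drawn without configuration at C5 and C1. Channel 2 has `[H]/N=C1\C[C@H]1[C@@H](C)C(N)=O`, with both centres specified. The unmarked drawing does not tell you whether the products differ. The reactant is achiral, so the reaction gives both enantiomers, and the hand drawn cannot explain a gap between the channels.

What would one expect from the structures alone? The forecaster reasoned that the two channels would be diastereomeric versions of one bond reorganisation, an assumption that the drawings do not establish. It reasoned that the electronic situation would be alike in both, so that the difference should lie in how the groups are arranged in space. The forecaster pictured the methyl group on C1 turned toward C9 and its nitrogen in one arrangement, and it pictured only the hydrogen on C1 facing the ring in the other. The forecaster judged that channel 2 would be the arrangement with the hydrogen toward the ring, and it expected that this channel would have the lower barrier. The forecaster thought that one such methyl-against-hydrogen contact should give only a small gap.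

Now to the saddle points. A word on the measures: bond orders are Wiberg bond orders in the IAO basis and charges are IAO charges, at B3LYP-D3(BJ)/def2-SVP on the data set's geometries. For channel 1, at the transition state of channel 1, C9-C5 is further along than C3-C1, and at the transition state of channel 1, C3-C9 is less advanced than C9-C5. For channel 2, at the transition state of channel 2, C9-C5 is further along than C3-C1, and at the transition state of channel 2, C3-C9 is less advanced than C9-C5. On the position, the transition state is central in both channels.

Now you need energies, and with them a convention: the level is B3LYP-D3/TZVP in the gas phase and the energies are given in electronic energy, unless something else is named; a barrier is counted from the reactant as the data set optimised it on its own. The energies are the RGD1 data set's own, at B3LYP-D3/TZVP; the set assigned each saddle point to its reaction with a trained classifier and reports no path followed from any of them at a DFT level; bond orders and charges are ours, at B3LYP-D3(BJ)/def2-SVP on the data set's geometries.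

What do the two sides of the reaction say? The calculation gives a reaction energy of 21.3 kcal/mol in electronic energy at B3LYP-D3/TZVP in the gas phase (between the molecules of the two sides, each as the data set optimised it on its own) on channel 1. It gives a reaction energy of 21.3 kcal/mol in electronic energy at B3LYP-D3/TZVP in the gas phase (between the molecules of the two sides, each as the data set optimised it on its own) on channel 2. Set side by side, the reaction energy in electronic energy at B3LYP-D3/TZVP in the gas phase (between the molecules of the two sides, each as the data set optimised it on its own) on channel 1, 21.3 kcal/mol, and that on channel 2, 21.3 kcal/mol, are about the same.

How high are the barriers? On which channel stands where: the blind forecast that channel 2 would have the lower barrier holds: the barrier in electronic energy at B3LYP-D3/TZVP in the gas phase (above the reactant as the data set optimised it on its own) on channel 1, 95.7 kcal/mol, is higher than that on channel 2, 94.4 kcal/mol. For the gap the calculation finds that the barrier in electronic energy at B3LYP-D3/TZVP in the gas phase (above the reactant as the data set optimised it on its own) of channel 2 lies 1.3 kcal/mol below that of channel 1. The verdict follows from the calculated barriers: channel 2 has a lower barrier than channel 1, of the channels that the data set holds from this reactant, but this does not show that one product is favoured over another. On the size of the gap: the blind forecast of 1.5 kcal/mol for the gap by which channel 2 would lie below the other, both barriers taken in electronic energy at B3LYP-D3/TZVP in the gas phase (above the reactant as the data set optimised it on its own), came out 0.2 kcal/mol too large, which counts as a hit.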